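Question: for the step `[H]/N=[CH:9]\[C:7](=C)/[C:2](N)=[N:6]/N>>[H]/N=[CH:9]\[N:6](N)[C:2](N)=[C:7]=C`, how does the barrier move when the level of theory is changed while the structures are kept?

The bonds change in a ring of four atoms at the saddle point: C9, C7, C2 and N6. In the reactant `[H]/N=[CH:9]\[C:7](=C)/[C:2](N)=[N:6]/N`, C9 is the imine carbon and is bonded to C7. C7 carries the methylene group and is bonded to C2. C2 bears an amino group and is double-bonded to N6, which carries an amino group of its own. The step moves C9 across this chain. The bond C7-C9 breaks and the bond C9-N6 forms. In the drawn structures C2-N6 drops to a single bond and C2-C7 rises to a double bond. The product `[H]/N=[CH:9]\[N:6](N)[C:2](N)=[C:7]=C` thus holds a cumulated pair of double bonds at C7, and N6 now has three single bonds.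

The saddle point and the minima on both sides of it were optimised at B3LYP-D3(BJ)/def2-SVP in the gas phase; every other level is a single point on those structures. Two things are open. How high is the climb to this saddle point? And what does each change of level do to it?

One convention comes ahead of the energies: unless something else is named, an energy here is an electronic energy at B3LYP-D3(BJ)/def2-SVP in the gas phase, and a barrier is counted from the minimum at the reactant end of the path.

The shifts are taken with the closest relative of the geometry's own level at the head of the list. The calculation gives that in electronic energy in the gas phase, the change from B3LYP-D3(BJ)/def2-SVP to B3LYP/def2-SVP//B3LYP-D3(BJ)/def2-SVP moves the barrier, counted from the minimum at the reactant end of the path, by 0.3 kcal/mol, which counts as about the same. Next comes a change of both parts of the level's name, where the calculation gives that in electronic energy in the gas phase, the change from B3LYP-D3(BJ)/def2-SVP to M06-2X/def2-TZVP//B3LYP-D3(BJ)/def2-SVP raises the barrier, counted from the minimum at the reactant end of the path, by 2.2 kcal/mol. For the remaining level the calculation gives that in electronic energy in the gas phase, the change from B3LYP-D3(BJ)/def2-SVP to ωB97M-V/def2-TZVP//B3LYP-D3(BJ)/def2-SVP raises the barrier, counted from the minimum at the reactant end of the path, by 1.9 kcal/mol.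

Now the barriers themselves, as the calculation gives them: keeping the structures of the saddle point and of the minima on both sides as B3LYP-D3(BJ)/def2-SVP gave them, the barrier in electronic energy above the minimum at the reactant end of the path in the gas phase is 58.7 kcal/mol at B3LYP-D3(BJ)/def2-SVP, 58.4 kcal/mol at B3LYP/def2-SVP, 60.9 kcal/mol at M06-2X/def2-TZVP and 60.5 kcal/mol at ωB97M-V/def2-TZVP.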